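`C[Si](C)(C)C[C:9]1=[CH:8][C@H:5](C)[O:3]1>>C[Si](C)(C)C[C:9](/[CH:8]=[CH:5]/C)=[O:3]`

`CC(=O)O[C:9]1=[CH:8][C@H:5](C)[O:3]1>>CC(=O)O[C:9](/[CH:8]=[CH:5]/C)=[O:3]`

The pair shown is made of two reactions of a single class: from left to right as drawn, a four-electron ring opening of a 2H-oxete each time.

Single change between the two structures: the group on C9, which is (trimethylsilyl)methyl in the (trimethylsilyl)methyl member and acetoxy in the acetoxy member. Left-hand side in both: a four-membered ring of O3, C5, C8 and C9, with a double bond between C9 and C8, and with a methyl group and a hydrogen on C5, a stereocentre. Right-hand side in both: an open chain, with C9 as a carbonyl carbon and a trans double bond between C8 and C5. O3-C5 breaks, and the ring is gone. O3-C9 rises to a double bond. C8-C5 rises to a double bond. C9-C8 drops to a single bond. C5 is no stereocentre on the right-hand side. The changed group sits directly on C9 on each side, and C9 is an atom whose bonds change: O3-C9 and C9-C8 both end there. In the (trimethylsilyl)methyl member, a methylene carbon is the atom bonded to C9, with the silicon on that carbon. In the acetoxy member, an oxygen is the atom bonded to C9, with the acetyl carbonyl carbon on that oxygen.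

Neither the kind of energy nor the level changes: each number is an electronic reaction energy at B3LYP-D3(BJ)/def2-SVP; both reaction energies are defined alike: the difference between the reactant and the product, each at its lowest located minimum, with the left-hand side subtracted; which member has the lower, that is the more negative, reaction energy is said only for differences above 1.0 kcal/mol; structures are not part of the comparison: reactants and products are the gas-phase ones in both media.

In the gas phase, -28.2 kcal/mol is computed as the reaction energy of the (trimethylsilyl)methyl member, -35.5 kcal/mol as that of the acetoxy member: the acetoxy member is lower in reaction energy by 7.3 kcal/mol.

The (trimethylsilyl)methyl member has a reaction energy of -30.3 kcal/mol in a conductor-like polarizable continuum model of acetonitrile, the acetoxy member one of -37.5 kcal/mol: a difference of 7.2 kcal/mol, and the acetoxy member lies lower.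

Subtracting the (trimethylsilyl)methyl member's reaction energy from the acetoxy member's gives the energy of a formal exchange: the acetoxy member's reaction forwards, the (trimethylsilyl)methyl member's backwards.

The (trimethylsilyl)methyl member's reaction energy shifts by -2.1 kcal/mol between the gas phase and the conductor-like model of acetonitrile; the acetoxy member's shifts by -2.0 kcal/mol; the difference reads -7.3 kcal/mol in the gas phase and -7.2 kcal/mol in the conductor-like model of acetonitrile and so changes by 0.1 kcal/mol.

The count for this class covers 368 pairs built from 264 reactions: this change of medium shifts a reaction energy by 1.0 kcal/mol and the difference within a pair by 0.6 kcal/mol, median sizes; in eight pairs out of ten the difference changes by at most 1.1 kcal/mol; a lower member can be named in the gas phase in 303 pairs: in the conductor-like model of acetonitrile the same member is lower in 289, the other in none, and the call is too close in 14; this pair was itself counted.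

In the case of one more pair from this class, take the difference as it stands in the gas phase and use that value in the conductor-like model of acetonitrile: eight pairs out of ten stay within 1.1 kcal/mol; the lower member stays the lower in 289 of 303 pairs that can be ranked; for a single reaction energy the median shift is 1.0 kcal/mol, above the difference's 0.6 kcal/mol yet under two times that; whether the continuum model is right in itself, these counts do not say.

Held against that rule, this pair's difference changes by 0.1 kcal/mol, within the rule's 1.1 kcal/mol; in the gas phase as in the conductor-like model of acetonitrile, the lower reaction energy belongs to the acetoxy member.

How often such an estimate holds was counted on some computed cases of the class; for further cases it may hold less often.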